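Look at the groups in `CC[c:1]1[n:7][n:5][n:2](C)[n:9]1>>CC[C:1]#[N+:9][N-:2]C.[N:7]#[N:5]`: an ethyl group stands on C1 and a methyl group on N2. As drawn, from left to right, this step is a loss of dinitrogen from a 2-substituted tetrazole to a nitrile imine. On the left you have one molecule, `CC[c:1]1[n:7][n:5][n:2](C)[n:9]1`, a five-membered ring of one carbon and four nitrogens. Walk round it and you meet C1, N7, N5, N2 and N9, with N9 joined back to C1. What do you find on the right? Two molecules. One is `CC[C:1]#[N+:9][N-:2]C`, an open chain of C1, N9 and N2, with a formal positive charge on N9 and a formal negative charge on N2. The other is dinitrogen, `[N:7]#[N:5]`. Which bonds are gone? C1-N7 breaks, and N2-N5 breaks. Which bonds are new? You will find no pair of atoms that stood apart on the left and is joined on the right. C1-N9 and N5-N7 are ring bonds on the left, and you see each drawn as a triple bond on the right. Reaction energies are differences between the separate, relaxed molecules of the two sides; the energies are electronic, in the gas phase; both levels are run on one set of geometries, from B3LYP-D3(BJ)/def2-SVP. This step's reaction energy reads 24.9 kcal/mol at M06-2X/def2-TZVP and 28.1 kcal/mol at ωB97M-V/def2-TZVP, a shift of +3.2 kcal/mol. For this class (274 counted steps), the shift has a median of +3.6 kcal/mol, eight of ten from +3.0 kcal/mol to +5.4 kcal/mol; among those counted, this step lies inside that span. For a further step in this class, the estimate of the reaction energy at ωB97M-V/def2-TZVP is the value at M06-2X/def2-TZVP plus 3.6 kcal/mol, allowing 1.8 kcal/mol (how far that span reaches from its median); what the margin covers is the shift's spread among the counted steps, not the error of either level. Applied to this step, the rule turns 24.9 kcal/mol into 28.5 kcal/mol (plus 3.6 kcal/mol); the calculation at ωB97M-V/def2-TZVP has 28.1 kcal/mol, 0.4 kcal/mol away, inside the margin.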